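I start at the reactant end, where every bond stands as drawn on the left: `O=C1CC[N+:4](=[CH2:8])[N-:7]1.COC(OC)[CH:1]=[CH2:5]>>COC(OC)[C@@H:1]1[N:7]2C(=O)CC[N:4]2[CH2:8][CH2:5]1`. As drawn, from left to right, this step is a 1,3-dipolar cycloaddition of an azomethine imine to an alkene.

I read the left side atom by atom. The molecule with the two nitrogens is a five-membered ring. N4 carries the formal plus charge, N7 carries the formal minus charge, and these two atoms are bonded to each other. N7 is also bonded to the carbonyl carbon of the ring. N4 holds a double bond to C8, a methylene carbon outside the ring. In the other molecule, C1 and C5 share a double bond. C5 is the terminal methylene carbon. C1 carries the dimethoxymethyl group.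

Now the right side. C8 is bonded to C5, and N7 is bonded to C1. So two bonds form: C8-C5 and N7-C1. C8-N4 drops to a single bond. C5-C1 drops to a single bond. The product as drawn holds two five-membered rings, and they share one nitrogen-nitrogen bond. The dimethoxymethyl group stays on C1, and the carbonyl group of the ring appears unchanged. That settles the bookkeeping. I commit to it and move along the path.

For the heights, energies are given in electronic energy at B3LYP-D3(BJ)/def2-SVP in the gas phase and a barrier is counted from the complex of the two partners, unless something else is named. For the bonds, bond orders are Wiberg bond orders in the IAO basis. I keep my eye on C8-C5 and N7-C1. 25% into the stretch of the path in which the bonds change, the electronic energy at B3LYP-D3(BJ)/def2-SVP in the gas phase stands at 10.7 kcal/mol above the complex of the two partners; C8-C5 is 2.44 Å long (bond order 0.16), N7-C1 is 2.50 Å long (0.12).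

Where does the transition state lie? The transition state is reached at 43% of the stretch of the path in which the bonds change. How high does it stand? The calculation finds a barrier of 13.8 kcal/mol above the complex of the two partners, in electronic energy at B3LYP-D3(BJ)/def2-SVP in the gas phase. Beside it I place a barrier of 16.6 kcal/mol above the complex of the two partners, in electronic energy at ωB97M-V/def2-TZVP//B3LYP-D3(BJ)/def2-SVP in the gas phase. The transition state has the exo shape. The path has a single stage.

Is this transition state early or late? Early or late is judged here by the bond orders: on average the two forming bonds have come 34% of their way at the transition state (early under 40%, late over 60%), which makes it early; the place on the way, in per cent of the stretch, is a second measure.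

I go on, and I look at C8-C5 and N7-C1 once more. 50% into the stretch of the path in which the bonds change, the electronic energy at B3LYP-D3(BJ)/def2-SVP in the gas phase stands at 12.9 kcal/mol above the complex of the two partners; C8-C5 is 2.01 Å long (bond order 0.56), N7-C1 is 2.26 Å long (0.35).

From the point at 50% of that stretch the energy has 45.9 kcal/mol yet to fall to the minimum at the product end of the path. For the step as a whole, the calculation gives a reaction energy that comes to -33.0 kcal/mol between the minima at the two ends of the path, in electronic energy at B3LYP-D3(BJ)/def2-SVP in the gas phase.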